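Problem. Formaldehyde takes two hydrogen atoms from a diol in `[O:8]=[CH2:6].C[CH:5](C)[CH:1](O)O>>[OH:8][CH3:6].C[C:5](C)=[C:1](O)O`. How high is the barrier, and how long are the four forming and breaking bonds at the transition state? The energies are electronic energies at B3LYP-D3/TZVP in the gas phase, each side as the set optimised it, each molecule on its own: the energies and the saddle point come from the RGD1 data set, which assigned the saddle point to this reaction with a trained classifier and reports no path followed from it at a DFT level. Ours are the bond orders (Wiberg, IAO basis) and the IAO charges, at B3LYP-D3(BJ)/def2-SVP on the set's geometries.

Solution. Begin with the drawn structures. In the reactant `C[CH:5](C)[CH:1](O)O`, C5 bears two methyl groups and H5, and its neighbour C1 bears two hydroxyl groups and H1. The partner `[CH2:6]=[O:8]` has the double bond C6-O8. In the products the former H5 sits on C6 and the former H1 on O8, which gives `[CH3:6][OH:8]`, and the donor is left as `C[C:5](C)=[C:1](O)O`. So C6-H5 forms, O8-H1 forms, H5-C5 breaks and H1-C1 breaks. C1-C5 rises to a double bond, and C6-O8 drops to a single bond. The reacting atoms form a ring of six atoms at the transition state.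

What would one expect from the structures alone? The forecaster reasoned that the two hydroxyl groups on C1 should make H1 easy to release toward O8. It reasoned that the methyl groups on C5 should help the new alkene, and that formaldehyde should be a willing acceptor. The forecaster thought that the product with two hydroxyl groups on a double bond should be high in energy, so it expected little pull from the product side. For H5-C5 it expected a bond that is stretched but less completely broken.

Now the energies. For this step the calculation gives a 48.5 kcal/mol barrier above the separate reactants. On the height of the climb: the blind forecast of 36.0 kcal/mol for the barrier lies 12.5 kcal/mol under the calculated value. The two sides differ by a reaction energy of 7.0 kcal/mol. The way back has a reverse barrier of 41.5 kcal/mol above the separate products.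

Next the geometry of the ring. The optimised saddle point has C6-H5 at 1.25 Å and O8-H1 at 1.27 Å and H5-C5 at 1.48 Å and H1-C1 at 1.30 Å at the transition state. By these lengths, the guess that H5-C5 would be less completely broken did not hold: it is stretched further than H1-C1. The forecast of 1.25 Å for O8-H1 is 0.02 Å shorter than the calculated value and counts as a hit. For the bond at the carbon with the methyl groups, the forecast of 1.38 Å for H5-C5 is 0.10 Å shorter than the calculated value and counts as a hit. How far have the bonds changed there? In bond order, the four forming and breaking bonds have made 55% of their change in bond order on average, and the saddle point is central. Of the two hydrogen atoms, at the transition state, C6-H5 is further along than H1-C1.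

The answer: a barrier of 48.5 kcal/mol above the separate reactants at B3LYP-D3/TZVP; C6-H5 at 1.25 Å and O8-H1 at 1.27 Å and H5-C5 at 1.48 Å and H1-C1 at 1.30 Å at the transition state.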